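Notes to self on the propyne loss, starting at the reactant end of the path with every bond still as drawn. The reactant is `C=[N:8]C(=O)[N:1](N)[C:3](C)=[CH2:7]`. N1 carries an amino group, the carbonyl carbon and the alkenyl carbon C3. C3 bears a methyl group and is double-bonded to the terminal carbon C7, and H7 is one of the hydrogens on C7. On the other side of the carbonyl carbon sits N8, which is double-bonded to a methylene end.

The products are `C[C:3]#[CH:7]` and `C=[NH+:8]/C([O-])=[N:1]/N`. Reading the two sides against each other: N8-H7 forms, C7-H7 breaks, N1-C3 breaks. C3-C7 is drawn double in the reactant and triple in the alkyne. In the second product N8 has a formal positive charge and the oxygen a formal negative one, and N1 is now double-bonded to the former carbonyl carbon, whose bond to oxygen has dropped from double to single.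

Questions to carry along. Where do the atoms stand near the start of the stretch in which the bonds change, and what is the energy there? Does H7 leave C7 and arrive at N8 in one motion, or is there a gap between the two events? Where on the path is the transition state? How high is the barrier?

Conventions, so I do not trip over them when rereading: by bond order is meant the Wiberg bond order in the IAO basis. For energies, unless something else is named, an energy here is an electronic energy at B3LYP-D3(BJ)/def2-SVP in the gas phase, and a barrier is counted from the minimum at the reactant end of the path.

The opening of the stretch comes up now, and the things to look at are the distance from H7 to N8 and the length of the link between N1 and the alkenyl carbon. In the calculation, 2% into the stretch of the path in which the bonds change, the electronic energy at B3LYP-D3(BJ)/def2-SVP in the gas phase stands at 18.3 kcal/mol above the minimum at the reactant end of the path; N8-H7 is 2.00 Å long (bond order 0.03), C7-H7 is 1.08 Å long (0.91), N1-C3 is 1.62 Å long (0.92).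

Next thing to check is the hydrogen itself, which has one partner in the reactant and another in the product. On its handover, along the path C7-H7 and N8-H7 change together.

As for the position of the top, the transition state lies at 62% of the stretch of the path in which the bonds change. By the bond changes, judged by how far the bond changes have come, the transition state is late.

Now a point beyond the top, where the question is which atom holds H7 and what remains between N1 and C3. The computed path says that 75% into the stretch of the path in which the bonds change, the electronic energy at B3LYP-D3(BJ)/def2-SVP in the gas phase stands at 69.3 kcal/mol above the minimum at the reactant end of the path; N8-H7 is 1.08 Å long (bond order 0.71), C7-H7 is 1.70 Å long (0.15), N1-C3 is 2.29 Å long (0.16).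

That leaves the height. The path's own maximum corresponds to a barrier of 71.4 kcal/mol in electronic energy above the minimum at the reactant end of the path at B3LYP-D3(BJ)/def2-SVP in the gas phase. A single-point energy on the same geometries gives a barrier of 75.4 kcal/mol in electronic energy above the minimum at the reactant end of the path at ωB97M-V/def2-TZVP//B3LYP-D3(BJ)/def2-SVP in the gas phase.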